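The forecaster thought at once of the nitrogen bridge in `CC1(C)C[C@@:6]2(C)[N:1]=[N:4][C@@H:8]1[N:2]=[N:9]2>>CC1(C)C[C:6](C)=[N:1][N:4]=[CH:8]1.[N:2]#[N:9]`. As drawn, from left to right, this step is a retro-Diels-Alder loss of dinitrogen from the bicyclic adduct of an azine and an alkene.

I read the drawing before anything else. C6 and C8 are the bridgeheads. Three bridges join them. One is N1 and N4, joined by a double bond. One is N2 and N9, also joined by a double bond. The third is a methylene next to C6 and a carbon with two methyl groups next to C8. C6 carries a methyl group. C8 carries a hydrogen. That is the whole molecule.

Now the change. C6-N9 breaks. N2-C8 breaks. Those are the two bonds that go, so N2 and N9 leave as dinitrogen, and N9-N2 ends as its triple bond. One ring stays behind. C6-N1 rises to a double bond. C8-N4 rises to a double bond. N4-N1 drops to a single bond. I keep that bookkeeping in mind: two carbon-nitrogen double bonds flank a single nitrogen-nitrogen bond in the product. The methyl group on C6 and the hydrogen on C8 stay where they were.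

I follow the forecaster now. The forecaster reasoned that the triple bond of dinitrogen and a conjugated ring would release a great deal of energy. It expected the methyl group on C6 and the neighbouring N4 at C8 to help the developing double bonds. The forecaster reasoned its way to one figure for the barrier. The forecaster judged that the two breaking bonds would differ. It expected C6-N9 to lengthen more readily because it counted C6 as the more substituted carbon. It expected both bonds to stretch to a similar degree, with C6-N9 the longer of the pair. It guessed a length for each of the two bonds. The forecaster reasoned that so exothermic a step should have an early transition state.

That is the forecast. I turn to the calculation. Unless something else is named, an energy here is an electronic energy at ωB97M-V/def2-TZVP on geometries from B3LYP-D3(BJ)/def2-SVP in the gas phase, and a barrier is counted from the minimum at the reactant end of the path.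

I start with the two ends of the path. The step carries a -37.7 kcal/mol reaction energy in electronic energy between the minima at the two ends of the path at ωB97M-V/def2-TZVP//B3LYP-D3(BJ)/def2-SVP in the gas phase. The climb comes out as a barrier in electronic energy above the minimum at the reactant end of the path at ωB97M-V/def2-TZVP//B3LYP-D3(BJ)/def2-SVP in the gas phase that comes to 12.7 kcal/mol. The blind forecast of 25.0 kcal/mol for the barrier in electronic energy above the minimum at the reactant end of the path at ωB97M-V/def2-TZVP//B3LYP-D3(BJ)/def2-SVP in the gas phase was 12.3 kcal/mol too high.

Now the bond on C6. The calculation has C6-N9 at 1.48 Å at the reactant end of the path and C6-N9 at 1.85 Å at the transition state. The forecast of 2.02 Å for C6-N9 was 0.17 Å too long.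

Now the bond on C8. The optimised geometries carry N2-C8 at 1.47 Å at the reactant end of the path and N2-C8 at 1.79 Å at the transition state. The forecast of 1.96 Å for N2-C8 was 0.17 Å too long. Set side by side, C6-N9 at the transition state, 1.85 Å, is longer than N2-C8, 1.79 Å.

Now the look of the saddle point. By bond order is meant the Wiberg bond order in the IAO basis, by charge the IAO charge, at B3LYP-D3(BJ)/def2-SVP. What moves along the path? Here I find a single imaginary frequency of 524i cm-1. Of the stretching of the two breaking bonds in the imaginary mode, C6-N9 makes up 51%. Along the path the bonds change in one stage.

I go through the bonds one at a time. The breaking pair stands with C6-N9 with a bond order of 0.53 at the transition state and N2-C8 with a bond order of 0.59. The ring carries C6-N1 with a bond order of 1.27 and C8-N4 with a bond order of 1.27. The two nitrogens that leave share N9-N2 with a bond order of 2.34. Between the ring nitrogens I read N4-N1 with a bond order of 1.54.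

How far have the breaking bonds come? C6-N9 has covered 45% of the way to its product bond order. N2-C8 has covered 40% of the way to its product bond order. C6-N9 and N2-C8 are about equally far along at the transition state, with a synchronicity of 0.95 at the transition state. The two breaking bonds have made 43% of their change in bond order on average at the transition state. The blind forecast that the transition state would be early does not hold: the saddle point is central.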